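Structures first. The tert-butoxy member is `CC(C)(C)O[C:9](=[CH2:1])[CH2:3][Se@@:7](C)=[O:5]>>CC(C)(C)O[C:9]([CH2:1][O:5][Se:7]C)=[CH2:3]`. The 4-acetylphenyl member is `CC(=O)c1ccc([C:9](=[CH2:1])[CH2:3][Se@@:7](C)=[O:5])cc1>>CC(=O)c1ccc([C:9]([CH2:1][O:5][Se:7]C)=[CH2:3])cc1`.

I read the skeleton. C3 carries Se7, Se7 carries O5 and a methyl group, and C9 links C3 to the methylene end C1. The one change is the group on C9: a tert-butoxy group in one member, a 4-acetylphenyl group in the other. That group sits directly beside C1 and C3.

Now the bonds. C1-O5 forms. C3-Se7 breaks. C9-C3 rises to a double bond. C1-C9 drops to a single bond. Se7-O5 drops to a single bond. I count the reacting atoms: O5, Se7, C3, C9 and C1, a ring of five atoms at the transition state. The varied group hangs on that ring.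

What would one expect from the structures alone? The forecaster reasoned that the aryl ring would stay conjugated with the allyl array from reactant to product. It mistakenly thought a flat ring on the central carbon could share electron density with both ends and soften the charge separation; charge on the ends of an allyl unit does not spread by resonance into a group on that carbon. The forecaster reasoned that the acetyl group would help by leaving C1 somewhat electron-poor for the incoming oxygen. The forecaster expected the tert-butoxy group to push electron density onto C1 and make that carbon less inviting. It judged that a lone-pair donor on the central carbon would stabilise the ends of the array poorly. The forecaster concluded that the tert-butoxy member would have the higher barrier and would stand above the aryl member by a clear gap.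

Read every energy as electronic energy at ωB97M-V/def2-TZVP on geometries from B3LYP-D3(BJ)/def2-SVP in the gas phase unless the sentence names something else, and every barrier as measured from the reactant at its lowest located minimum. Turning to the two barriers, the blind forecast that the 4-acetylphenyl member would have the lower barrier holds: the barrier in electronic energy above the reactant at its lowest located minimum at ωB97M-V/def2-TZVP//B3LYP-D3(BJ)/def2-SVP in the gas phase for the 4-acetylphenyl member, 17.3 kcal/mol, is lower than that for the tert-butoxy member, 23.6 kcal/mol. In the calculation, the barrier in electronic energy above the reactant at its lowest located minimum at ωB97M-V/def2-TZVP//B3LYP-D3(BJ)/def2-SVP in the gas phase of the 4-acetylphenyl member lies 6.3 kcal/mol below that of the tert-butoxy member. On the size of the gap, the blind forecast of 2.5 kcal/mol for the gap by which the 4-acetylphenyl member would lie below the other, both barriers taken in electronic energy above the reactant at its lowest located minimum at ωB97M-V/def2-TZVP//B3LYP-D3(BJ)/def2-SVP in the gas phase, came out 3.8 kcal/mol too small. For comparison, the barrier in electronic energy above the reactant at its lowest located minimum at B3LYP-D3(BJ)/def2-SVP in the gas phase for the 4-acetylphenyl member, 10.5 kcal/mol, is lower than that for the tert-butoxy member, 13.4 kcal/mol.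

Now I look inside each transition state. By bond order is meant the Wiberg bond order in the IAO basis, by charge the IAO charge, at B3LYP-D3(BJ)/def2-SVP. How far have the breaking and forming bonds come? I take the tert-butoxy member alone here. C3-Se7 is further along than C1-O5 at the transition state of the tert-butoxy member.

Now the pair side by side. The two members are about the same in the mean share of their change in bond order that the two forming and breaking bonds have made, the charge on C3 and the charge on O5, all at the transition state.

How evenly do the bonds change? The synchronicity at the transition state of the tert-butoxy member, 0.76, is smaller than that at the transition state of the 4-acetylphenyl member, 0.87.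

I turn to C1, the carbon that takes the oxygen. The charge on C1 at the transition state of the tert-butoxy member, -0.21 e, is more negative than that at the transition state of the 4-acetylphenyl member, -0.16 e.

Where does the step end? The reaction energy in electronic energy between the reactant and the product, each at its lowest located minimum at ωB97M-V/def2-TZVP//B3LYP-D3(BJ)/def2-SVP in the gas phase for the tert-butoxy member, -12.8 kcal/mol, and that for the 4-acetylphenyl member, -13.7 kcal/mol, are about the same.

Next comes Se7, the atom that parts from C3. The charge on Se7 at the transition state of the tert-butoxy member, 0.73 e, is more negative than that at the transition state of the 4-acetylphenyl member, 0.78 e.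

Does the barrier go along with the charge on Se7 at the transition state in this pair?

In this pair the lower barrier in electronic energy above the reactant at its lowest located minimum at ωB97M-V/def2-TZVP//B3LYP-D3(BJ)/def2-SVP in the gas phase goes with the more positive charge on Se7 at the transition state.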